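Start with the drawing, `COC(=O)O[C:2]1=[C:7](C)[CH2:9]S[CH2:1]1>>COC(=O)O[c:2]1[c:7](C)[cH:9]s[cH:1]1.[H][H]`, and ask which groups sit on or next to the reacting atoms. C1 carries H1 and C9 carries H9, and both carbons are bonded to the ring sulfur. C1 is also joined to C2, which bears the carbonate group through an oxygen atom. C9 is joined to C7, which bears the methyl group. As drawn, from left to right, this step is a loss of dihydrogen from a five-membered ring (a 1,4-elimination across the ring). Which bonds must change? H9-H1 forms, while H9-C9 and C1-H1 break. C2-C1 and C9-C7 each rise to a double bond, and C7-C2 drops to a single bond.

What would you expect from the structures alone? The forecaster reasoned that breaking two strong carbon-hydrogen bonds would be the main cost of the barrier. It thought that the sulfur should weaken those bonds slightly. The forecaster expected the ring to gain stabilization on becoming a thiophene. It reasoned that exchanging two carbon-hydrogen bonds for one hydrogen-hydrogen bond should be unfavourable. It concluded that the ring's gain would only partly repay that exchange, and that the step should end above its start.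

So how high is the saddle point? For what comes now, the level is ωB97M-V/def2-TZVP//B3LYP-D3(BJ)/def2-SVP in the gas phase, the energies are given in electronic energy and a barrier is counted from the reactant at its lowest located minimum, unless something else is named. The calculation arrives at a barrier that comes to 65.5 kcal/mol above the reactant at its lowest located minimum, in electronic energy at ωB97M-V/def2-TZVP//B3LYP-D3(BJ)/def2-SVP in the gas phase. The blind forecast of 50.0 kcal/mol for the barrier in electronic energy above the reactant at its lowest located minimum at ωB97M-V/def2-TZVP//B3LYP-D3(BJ)/def2-SVP in the gas phase was 15.5 kcal/mol too low.

Now walk through the kinds of energy, one at a time. The first stop on this walk is a barrier that comes to 60.6 kcal/mol above the reactant at its lowest located minimum, in electronic energy with zero-point energy at ωB97M-V/def2-TZVP//B3LYP-D3(BJ)/def2-SVP in the gas phase. Next in line stands a barrier that comes to 60.2 kcal/mol above the reactant at its lowest located minimum, in enthalpy at ωB97M-V/def2-TZVP//B3LYP-D3(BJ)/def2-SVP in the gas phase. And what is the free energy of activation? It is the gap between the saddle point and the reactant once heat and entropy terms are counted in, the quantity that enters the rate of a step. For this step you find a barrier that comes to 61.2 kcal/mol above the reactant at its lowest located minimum, in free energy (harmonic, 1 atm) at ωB97M-V/def2-TZVP//B3LYP-D3(BJ)/def2-SVP in the gas phase. What about the low modes? A separate treatment of them brings a barrier that comes to 61.0 kcal/mol above the reactant at its lowest located minimum, in free energy (low modes after Grimme, 1 atm) at ωB97M-V/def2-TZVP//B3LYP-D3(BJ)/def2-SVP in the gas phase. The standard state is the last thing to vary, and there you meet a barrier that comes to 61.2 kcal/mol above the reactant at its lowest located minimum, in free energy (harmonic, 1 M) at ωB97M-V/def2-TZVP//B3LYP-D3(BJ)/def2-SVP in the gas phase and a barrier that comes to 61.0 kcal/mol above the reactant at its lowest located minimum, in free energy (low modes after Grimme, 1 M) at ωB97M-V/def2-TZVP//B3LYP-D3(BJ)/def2-SVP in the gas phase.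

From where does the count begin? Each barrier so far started at the reactant at its lowest located minimum. The minimum at the reactant end of the path is a starting point of its own, and from there you have a barrier that comes to 65.5 kcal/mol above the minimum at the reactant end of the path, in electronic energy at ωB97M-V/def2-TZVP//B3LYP-D3(BJ)/def2-SVP in the gas phase.

And where does the step lead? The path ends with a reaction energy that comes to 17.1 kcal/mol between the minima at the two ends of the path, in electronic energy at ωB97M-V/def2-TZVP//B3LYP-D3(BJ)/def2-SVP in the gas phase. The geometry level has a reaction energy that comes to 16.0 kcal/mol between the minima at the two ends of the path, in electronic energy at B3LYP-D3(BJ)/def2-SVP in the gas phase. The step also shows a reaction energy that comes to 18.3 kcal/mol between the separate, relaxed molecules of the two sides, in electronic energy at ωB97M-V/def2-TZVP//B3LYP-D3(BJ)/def2-SVP in the gas phase. The blind forecast of 8.0 kcal/mol for the reaction energy in electronic energy between the separate, relaxed molecules of the two sides at ωB97M-V/def2-TZVP//B3LYP-D3(BJ)/def2-SVP in the gas phase was 10.3 kcal/mol too low.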